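The reactant end of the path holds two separate molecules, an alpha-oxoketene and an alkyne, and the drawn reaction with its atom labels is the basis of everything that comes: `FC(F)(F)[C:10]([CH:2]=[C:7]=[O:4])=[O:1].FC(F)(F)[C:8]#[CH:6]>>FC(F)(F)[c:10]1[cH:2][c:7](=[O:4])[cH:6][c:8](C(F)(F)F)[o:1]1`. The step drawn here, read from left to right, is a [4+2] cycloaddition of an alpha-oxoketene with an alkyne to a 4H-pyran-4-one.

In the alpha-oxoketene, C10 carries a trifluoromethyl group and the carbonyl oxygen O1, and it is joined through C2, which bears a hydrogen, to the ketene carbon C7, which bears O4. In the alkyne, C8 carries the other trifluoromethyl group and is triply bonded to C6, which also bears a hydrogen. Comparing the two sides of the drawing, two bonds form, O1-C8 and C7-C6. The ring they close has six atoms: O1, C10, C2, C7, C6 and C8. In the drawn product, O4 stands outside that ring on C7, O1 lies between the two carbons that carry trifluoromethyl groups, and C6 lies between C7 and C8. The discussion therefore has two contacts to watch, one between an oxygen and a carbon and one between two carbons, and it reads both along the path.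

What follows is electronic energy at B3LYP-D3(BJ)/def2-SVP in the gas phase wherever nothing else is named, with each barrier counted from the complex of the two partners. By bond order is meant the Wiberg bond order in the IAO basis. Along the path the bonds change in one stage. The atoms to look at are O1 and C8 on one side of the ring, C7 and C6 on the other. 24% into the stretch of the path in which the bonds change, the electronic energy at B3LYP-D3(BJ)/def2-SVP in the gas phase stands at 19.3 kcal/mol above the complex of the two partners; O1-C8 is 2.20 Å long (bond order 0.13), C7-C6 is 2.26 Å long (0.18). C7 is the carbon that carries O4; C8 is the carbon that carries a trifluoromethyl group.

Where does the transition state lie? The transition state lies at 34% of the stretch of the path in which the bonds change. How high does it stand? The calculation gives a barrier of 20.4 kcal/mol in electronic energy above the complex of the two partners at B3LYP-D3(BJ)/def2-SVP in the gas phase. Beside it stands a barrier of 26.3 kcal/mol in electronic energy above the complex of the two partners at ωB97M-V/def2-TZVP//B3LYP-D3(BJ)/def2-SVP in the gas phase. How far have the bonds come at that saddle point? Judged by how far the bond changes have come at the transition state, 24% on average (under 40% early, over 60% late), the transition state is early; the per cent of the stretch says where it lies on the way, which is another measure.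

Attention returns to O1-C8 and C7-C6, the two bonds that close the ring. 51% into the stretch of the path in which the bonds change, the electronic energy at B3LYP-D3(BJ)/def2-SVP in the gas phase stands at 15.1 kcal/mol above the complex of the two partners; O1-C8 is 1.98 Å long (bond order 0.43), C7-C6 is 1.93 Å long (0.55). The point at 51% of that stretch is not the path's end: its energy stands 73.9 kcal/mol above the minimum at the product end of the path. In the calculation, the step as drawn carries a reaction energy in electronic energy between the minima at the two ends of the path at B3LYP-D3(BJ)/def2-SVP in the gas phase that comes to -58.8 kcal/mol.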